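What happens to the bonds in this borane adduct, and what can be said of its barrier?

Begin with the groups on the reacting atoms, and read them off the reaction as drawn: `Fc1cccc(C[CH:8]=[O+:1][BH3-:6])c1>>Fc1cccc(C[CH2:8][O:1][BH2:6])c1`. As drawn, from left to right, this step is a hydride shift from boron to carbon in the Lewis adduct of a borane and a carbonyl compound.

Take the left side slowly. The reactant, `[BH3-:6][O+:1]=[CH:8]Cc1cccc(F)c1`, is a single molecule in which a borane is bound through oxygen to an aldehyde. The carbonyl carbon, C8, carries one hydrogen and a methylene group. That methylene joins C8 to a benzene ring, and the ring bears a fluorine atom meta to the chain. C8 is drawn with a double bond to O1. O1 carries a formal positive charge, and its other neighbour is B6. B6 carries a formal negative charge and three hydrogens, and one of these three is the named H6.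

Now compare the two sides atom by atom. H6 stands on B6 on the left and on C8 on the right. These two atoms are linked through O1, so both ends of the shift lie on the one chain of B6, O1 and C8. The B6-H6 bond breaks and the new H6-C8 bond forms. C8-O1 drops to a single bond. B6-O1 is drawn single on both sides. The benzene ring, its fluorine atom and the methylene group keep all their drawn bonds.

The product, `[BH2:6][O:1][CH2:8]Cc1cccc(F)c1`, carries no formal charges: C8 now bears two hydrogens, and B6 bears two.

Barriers from the reactant at its lowest located minimum, in electronic energy, in the gas phase, on geometries optimised at B3LYP-D3(BJ)/def2-SVP. From B3LYP/def2-SVP to B3LYP-D3(BJ)/def2-SVP this step's barrier goes from 16.1 kcal/mol to 15.5 kcal/mol: by -0.6 kcal/mol. Among the 120 steps of its class computed alike the median move is -1.0 kcal/mol; between -1.9 kcal/mol and -0.5 kcal/mol lie eight of ten: this step lies inside that span. Add the class's median to a barrier at B3LYP/def2-SVP: in eight of ten or more of these steps the sum lay within 0.9 kcal/mol of the barrier at B3LYP-D3(BJ)/def2-SVP; on a next step of the class allow for as much. This step's own sum, 15.1 kcal/mol, misses its barrier at B3LYP-D3(BJ)/def2-SVP by 0.4 kcal/mol: within the allowance; with nothing added the two barriers lie 0.6 kcal/mol apart; this step is itself among the 120 steps counted.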